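`CC(C)(C)[C:1](=O)[O:9]/[CH:6]=[CH:8]\[CH:5]=[N:7]\C`

Bonds to make and break: N7-C1 and O9-C1, in this reaction as drawn: `CC(C)(C)[C:1](=O)[O:9]/[CH:6]=[CH:8]\[CH:5]=[N:7]\C>>CC(C)(C)[C:1](=O)[N:7](C)/[CH:5]=[CH:8]\[CH:6]=[O:9]`. As drawn, from left to right, this step is a 1,5-shift of an acyl group from oxygen to nitrogen.

Left side first: `C/[N:7]=[CH:5]/[CH:8]=[CH:6]\[O:9][C:1](=O)C(C)(C)C`, an open chain whose reacting stretch runs O9, C6, C8, C5, N7. O9 is the single-bonded oxygen of an ester, linking C1 to C6. C1 is the acyl carbon, with its own carbonyl oxygen and a tert-butyl group. C6 and C8 share a double bond and carry one hydrogen each, and a single bond joins C8 to C5. C5 has one hydrogen and a double bond to N7, an imine nitrogen with a methyl group on it.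

Right side: `C[N:7](/[CH:5]=[CH:8]\[CH:6]=[O:9])[C:1](=O)C(C)(C)C`. N7-C1 forms and O9-C1 is lost. N7 is now an amide nitrogen with three carbon neighbours: C1, C5 and the methyl carbon. N7-C5 drops to a single bond, and C5-C8 rises to a double bond. C8-C6 drops to a single bond, and C6-O9 rises to a double bond. Note for later: C6, with its one hydrogen and O9, is an aldehyde carbon on this side.

Only the level of the energy changes: the geometries are those of B3LYP-D3(BJ)/def2-SVP; reaction energies are differences between the reactant and the product, each at its lowest located minimum; all energies are electronic energies in the gas phase. The reaction energy of this step is -1.0 kcal/mol at B3LYP/def2-SVP, -4.4 kcal/mol at B3LYP-D3(BJ)/def2-SVP: the reaction energy shifts by -3.4 kcal/mol. Over 156 counted steps of this class, shifts run from -5.6 kcal/mol to -1.0 kcal/mol in eight cases of ten, with a median of -2.9 kcal/mol; among those counted, this step lies inside that span. With a further step of this class in hand, the estimate of the reaction energy at B3LYP-D3(BJ)/def2-SVP is the value at B3LYP/def2-SVP less 2.9 kcal/mol, give or take 2.7 kcal/mol, that span's farthest reach from its median; the margin is on the shift between the two levels alone, not on how accurate either level is. Applied to this step, the rule turns -1.0 kcal/mol into -3.9 kcal/mol (less 2.9 kcal/mol); at B3LYP-D3(BJ)/def2-SVP the calculation gives -4.4 kcal/mol, a gap of 0.5 kcal/mol, inside the margin.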